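Groups at the reacting atoms, straight from the drawing of `CC/[N:8]=[C:6](\C)[O:3][C:4](=O)c1ccncc1>>CC[N:8]([C:6](C)=[O:3])[C:4](=O)c1ccncc1`: an ethyl group on N8, a methyl group on C6, and on C4 a pyridine ring, joined through the ring carbon opposite the ring nitrogen.

The step drawn here, read from left to right, is a Mumm rearrangement.

One molecule on the left, with the chain N8, C6, O3, C4 as its backbone. N8 is double-bonded to C6, and C6 carries O3 by a single bond. C4 is a carbonyl carbon with its own oxygen, and O3 is the only link between C4 and C6. N8 and C4 stand three bonds apart along that chain.

N8-C4 forms. O3-C4 breaks. C6-O3 rises to a double bond, and C6-N8 drops to a single bond.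

What is new in the product `CC[N:8]([C:6](C)=[O:3])[C:4](=O)c1ccncc1`: N8 bears the ethyl group and two carbonyl carbons, C6 and C4; O3 is now the carbonyl oxygen of C6; and C4 bears N8 where O3 stood.

One level throughout, B3LYP-D3(BJ)/def2-SVP, gas phase, geometries and harmonic frequencies included; in this class one molecule passes through the saddle point; each barrier is taken from the reactant at its lowest located minimum.

At absolute zero the vibrations still hold energy, the zero-point energy; its change up to the saddle point corrects the electronic barrier.

This step's barrier: 19.6 kcal/mol in electronic energy, 18.5 kcal/mol with zero-point energy; the correction is -1.1 kcal/mol.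

155 steps of the class are counted: their median correction is -0.8 kcal/mol, and four of five run from -1.1 kcal/mol to -0.6 kcal/mol; this step's correction lies at the lower end of that range.

Taking 0.8 kcal/mol off the electronic barrier of each of these steps gave the one with zero-point energy to within 0.3 kcal/mol in at least four cases in five: the margin to keep.

For this step the median correction gives 18.8 kcal/mol, the computed barrier 18.5 kcal/mol: a gap of 0.3 kcal/mol, inside the margin.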